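The groups at the reacting atoms can be read straight off the drawing: `N#Cc1cccc([C:9]2=[CH:5][CH2:8][S:7](=O)(=O)[CH2:4][CH:1]=[CH:6]2)c1>>N#Cc1cccc(/[C:9]([CH:5]=[CH2:8])=[CH:6]/[CH:1]=[CH2:4])c1.O=[S:7]=O`. As drawn, from left to right, this step is a cheletropic loss of sulfur dioxide from a 2,7-dihydrothiepine 1,1-dioxide to a hexa-1,3,5-triene whose middle double bond is cis along the chain.

The reactant, `N#Cc1cccc([C:9]2=[CH:5][CH2:8][S:7](=O)(=O)[CH2:4][CH:1]=[CH:6]2)c1`, holds a ring of seven atoms. Its atoms, in sequence, are S7, C4, C1, C6, C9, C5 and C8. S7 carries two oxygens, each drawn with a double bond, and its two ring neighbours are the methylene carbons C4 and C8, each with two hydrogens. Next to C4 stands C1, which carries one hydrogen and is double-bonded to C6, also with one hydrogen. Next to C8 stands C5, which carries one hydrogen and is double-bonded to C9. C9 has no hydrogen; its substituent is a phenyl ring with a cyano group in the meta position.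

The product side holds two molecules. One is the open-chain triene `[CH2:4]=[CH:1]/[CH:6]=[C:9](\[CH:5]=[CH2:8])c1cccc(C#N)c1`, a chain of six carbons with C4 and C8 as its methylene ends. The other is sulfur dioxide, `O=[S:7]=O`, made up of S7 and its two oxygens. C8-S7 breaks, and C4-S7 breaks. C8-C5 rises to a double bond, as do C1-C4 and C9-C6. C5-C9 drops to a single bond, and C6-C1 drops to a single bond. In the triene, C9 bears the cyanophenyl ring and a vinyl group made of C5 and C8, while C6 bears one hydrogen and a vinyl group made of C1 and C4.

The geometries come from B3LYP-D3(BJ)/def2-SVP and stay the same at both levels; by reaction energy is meant the difference between the separate, relaxed molecules of the two sides; all energies are electronic energies in the gas phase. From B3LYP-D3(BJ)/def2-SVP to ωB97M-V/def2-TZVP this step's reaction energy goes from 13.1 kcal/mol to 21.0 kcal/mol: a shift of +7.9 kcal/mol. Among the 137 steps counted for this class, the median shift is +7.2 kcal/mol and eight of ten fall between +5.3 kcal/mol and +8.6 kcal/mol; this step is among those counted and lies inside that span. With a further step of this class in hand, add 7.2 kcal/mol to the value at B3LYP-D3(BJ)/def2-SVP, and the result estimates its reaction energy at ωB97M-V/def2-TZVP, usually to within 1.9 kcal/mol, that span's farthest reach from its median; the margin is on the shift between the two levels alone, not on how accurate either level is. For this step the rule yields 13.1 kcal/mol plus 7.2 kcal/mol, that is 20.3 kcal/mol; the value computed at ωB97M-V/def2-TZVP is 21.0 kcal/mol, a gap of 0.7 kcal/mol, inside the margin.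

How often such an estimate holds was counted on some computed cases of the class; for further cases it may hold less often.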